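What could the forecaster go on? It had the reaction as drawn, `C[C:6]1=[C:9](O)[CH2:7]1>>C[CH:6]1[C:9](O)=[CH:7]1`, together with the list of bonds that change, the level and the medium. It had no number of the calculation: no energy, no length, no charge.

What do the drawings show? The reactant is a three-membered carbon ring. C6 carries the methyl group, C9 carries the hydroxy group, and C7 carries H7 and one further hydrogen. The ring double bond is drawn between C6 and C9. In the product the former H7 stands on C6, and the double bond is drawn between C7 and C9. So C6-H7 forms and C7-H7 breaks, while C7-C9 rises to a double bond and C9-C6 drops to a single bond.

How costly should this shift be? The forecaster reasoned that H7 would have to pass through a geometry with poor bonding to both carbons. It expected the pi system to be disrupted on the way. The forecaster thought that the receiving carbon would offer no lone pair or empty orbital to ease the passage. It expected the short distance between the two ring carbons and the hydroxy group on C9 to help only a little. From this it guessed a single figure for the barrier.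

What should the saddle point look like? The forecaster judged the reactant to be the more favourable isomer, with both the methyl and the hydroxy group on its double bond. It reasoned that the transition state should lie toward the product and be late. It pictured both bonds to H7 as stretched. It guessed a length for each, with C6-H7 the shorter and C7-H7 the longer.

What lies between the two minima in the calculation? A saddle point with a single imaginary frequency of 1376i cm-1 stands there, and the path has a single stage. Of the stretching of the two forming and breaking bonds in the imaginary mode, C6-H7 makes up 63%.

How high is that pass? Barriers are counted from the minimum at the reactant end of the path; unless something else is named they are given in electronic energy, in the gas phase, at B3LYP-D3(BJ)/def2-SVP. For the saddle point and both minima as they stand, the calculation yields a barrier of 95.8 kcal/mol in electronic energy above the minimum at the reactant end of the path at M06-2X/def2-TZVP//B3LYP-D3(BJ)/def2-SVP in the gas phase. The same structures also bring a barrier of 94.5 kcal/mol in electronic energy above the minimum at the reactant end of the path at ωB97M-V/def2-TZVP//B3LYP-D3(BJ)/def2-SVP in the gas phase. Last stands a barrier of 90.7 kcal/mol in electronic energy above the minimum at the reactant end of the path at B3LYP-D3(BJ)/def2-SVP in the gas phase. The blind forecast of 67.0 kcal/mol for the barrier in electronic energy above the minimum at the reactant end of the path at B3LYP-D3(BJ)/def2-SVP in the gas phase came out 23.7 kcal/mol too low.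

How long are the two bonds to the moving hydrogen at the pass? The bond that breaks starts out with C7-H7 measuring 1.11 Å at the reactant end of the path. The optimised saddle point has C7-H7 measuring 1.79 Å at the transition state. The forecast of 1.40 Å for C7-H7 came out 0.39 Å too short. The bond that forms ends up with C6-H7 measuring 1.11 Å at the product end of the path. At the saddle point the structure has C6-H7 measuring 1.76 Å at the transition state. The forecast of 1.32 Å for C6-H7 came out 0.44 Å too short.

Where does the charge sit along the way? Here the charges are IAO charges and the bond orders are of Wiberg's kind, in the IAO basis. H7 shows a charge of 0.09 e on H7 at the reactant end of the path, then a charge of -0.28 e on H7 at the transition state. The carbon it leaves, C7, has a charge of -0.28 e on C7 at the reactant end of the path, then a charge of -0.03 e on C7 at the transition state. The carbon it reaches, C6, has a charge of -0.05 e on C6 at the reactant end of the path, then a charge of 0.16 e on C6 at the transition state.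

How far have the bonds come at the pass? In the ring, the saddle point has a bond order of 1.16 for C7-C9 beside a bond order of 1.10 for C9-C6. Around the moving hydrogen stand a bond order of 0.18 for C7-H7 and a bond order of 0.20 for C6-H7. C6-H7 has covered 19% of the way to its product bond order. C7-H7 has covered 84% of the way to its product bond order. The two forming and breaking bonds have made 51% of their change in bond order on average. The blind forecast that the transition state would be late does not hold: the transition state is central.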